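Notes to self, starting at the reactant end, where the two partners are still separate molecules: `Cl[C:2]#[N+:9][O-:7]` and `CC(C)(C)C(=O)[CH:8]=[CH2:5]`. In the first one C2 carries the chlorine and is drawn with a triple bond to N9, and N9 is bonded to O7, with a formal plus on nitrogen and a formal minus on oxygen. In the second one C8 and C5 share the double bond; C8 holds the ketone group with its tert-butyl group, and C5 is the free methylene end.

The product is `CC(C)(C)C(=O)[C@H:8]1[C:2](Cl)=[N:9][O:7][CH2:5]1`. Reading the two drawings side by side: C2-C8 forms and O7-C5 forms. C2-N9 drops to a double bond. C8-C5 drops to a single bond. The ring of the drawn product has five members, made of C8, C2, N9, O7 and C5, and the chlorine stays on C2.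

At the transition state the reacting atoms form a ring of five atoms, and the ketone's carbonyl group is s-cis to the reacting C8-C5 double bond.

Open questions for the walk along the path. How high is the barrier? Where along the stretch does the transition state lie? Do the two new bonds change together or one after the other?

Conventions, so I do not mix things up later: bond orders are Wiberg bond orders in the IAO basis; barriers are counted from the complex of the two partners; unless something else is named they are given in electronic energy, in the gas phase, at B3LYP-D3(BJ)/def2-SVP.

Now the walk. On the way up, the things to look at are the two gaps that have to close, carbon to carbon on one side and oxygen to carbon on the other, plus the energy at that spot. In the calculation, at 25% of the stretch of the path in which the bonds change the electronic energy at B3LYP-D3(BJ)/def2-SVP in the gas phase is 9.9 kcal/mol above the complex of the two partners, with C2-C8 at 2.45 Å (bond order 0.15), O7-C5 at 2.33 Å (0.17).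

Next thing to locate is the top itself. On this path the transition state comes at 33% of the stretch of the path in which the bonds change. How do the two new bonds compare there? The computed bond orders say that O7-C5 and C2-C8 are about equally far along at the transition state.

For the height, the path's own level yields a barrier in electronic energy above the complex of the two partners at B3LYP-D3(BJ)/def2-SVP in the gas phase that comes to 10.3 kcal/mol. A single point on the same geometry gives a barrier in electronic energy above the complex of the two partners at ωB97M-V/def2-TZVP//B3LYP-D3(BJ)/def2-SVP in the gas phase that comes to 12.4 kcal/mol.

Past the top, look at the same two distances again, and at which side of the complex the energy now stands. Here at 75% of the stretch of the path in which the bonds change the electronic energy at B3LYP-D3(BJ)/def2-SVP in the gas phase is 10.4 kcal/mol below the complex of the two partners, with C2-C8 at 1.87 Å (bond order 0.75), O7-C5 at 1.83 Å (0.70).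

That leaves the question of sequence, which has to be judged over the whole stretch and not at one spot. The calculation finds that along the path C2-C8 and O7-C5 change together.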